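`CCc1cccc[c:3]1-[c:7]1[n:1][o:8][c:4](=O)[o:5]1`

A: C3 is an aryl carbon with an ethyl group on the neighbouring ring carbon, and it is bonded to C7 of a five-membered ring. C7 also bears N1 and O5. N1 is bonded to O8, and C4 sits between O8 and O5 and carries a carbonyl oxygen.

B: Write the step out.

A: Here it is: `CCc1cccc[c:3]1-[c:7]1[n:1][o:8][c:4](=O)[o:5]1>>CCc1cccc[c:3]1[N:1]=[C:7]=[O:5].O=[C:4]=[O:8]`. The step drawn here, read from left to right, is a loss of carbon dioxide from a dioxazolone to an isocyanate (the Lossen type).

B: Which bonds change?

A: C3-N1 forms, and C3-C7, N1-O8 and C4-O5 break. C7-O5 rises to a double bond, and so does O8-C4. The aryl ring moves from C7 to N1, and carbon dioxide leaves.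

B: What would one expect from the structures alone?

A: The forecaster reasoned that the aryl ring would slide across as the nitrogen-oxygen bond opens. It thought the aryl ring a good migrating group. It expected the ortho ethyl group to bring the barrier down slightly. The forecaster judged that trading a weak nitrogen-oxygen bond for carbon dioxide and a conjugated isocyanate would give a large driving force.

B: How high is the climb?

A: Barriers are counted from the reactant at its lowest located minimum; unless something else is named they are given in electronic energy, in the gas phase, at ωB97M-V/def2-TZVP//B3LYP-D3(BJ)/def2-SVP. The calculation gives a barrier of 42.3 kcal/mol in electronic energy above the reactant at its lowest located minimum at ωB97M-V/def2-TZVP//B3LYP-D3(BJ)/def2-SVP in the gas phase. The blind forecast of 37.0 kcal/mol for the barrier in electronic energy above the reactant at its lowest located minimum at ωB97M-V/def2-TZVP//B3LYP-D3(BJ)/def2-SVP in the gas phase was 5.3 kcal/mol too low.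

B: That is bare electronic energy. What comes next?

A: Zero-point energy is the vibrational energy that a molecule keeps even at its lowest vibrational level. Including it, we have a barrier of 39.0 kcal/mol in electronic energy with zero-point energy above the reactant at its lowest located minimum at ωB97M-V/def2-TZVP//B3LYP-D3(BJ)/def2-SVP in the gas phase. For enthalpy the step has a barrier of 39.8 kcal/mol in enthalpy above the reactant at its lowest located minimum at ωB97M-V/def2-TZVP//B3LYP-D3(BJ)/def2-SVP in the gas phase.

B: And free energy?

A: The harmonic treatment yields a barrier of 38.0 kcal/mol in free energy (harmonic, 1 atm) above the reactant at its lowest located minimum at ωB97M-V/def2-TZVP//B3LYP-D3(BJ)/def2-SVP in the gas phase. Its other standard state yields a barrier of 38.0 kcal/mol in free energy (harmonic, 1 M) above the reactant at its lowest located minimum at ωB97M-V/def2-TZVP//B3LYP-D3(BJ)/def2-SVP in the gas phase. The low-mode treatment brings a barrier of 38.3 kcal/mol in free energy (low modes after Grimme, 1 atm) above the reactant at its lowest located minimum at ωB97M-V/def2-TZVP//B3LYP-D3(BJ)/def2-SVP in the gas phase, and its other standard state brings a barrier of 38.3 kcal/mol in free energy (low modes after Grimme, 1 M) above the reactant at its lowest located minimum at ωB97M-V/def2-TZVP//B3LYP-D3(BJ)/def2-SVP in the gas phase.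

B: And on the level that made the geometries?

A: Going from electronic energy to free energy (low modes after Grimme, 1 atm) at B3LYP-D3(BJ)/def2-SVP in the gas phase lowers the barrier, counted from the reactant at its lowest located minimum, by 3.9 kcal/mol.

B: Now the same structures with other functionals.

A: Keeping the structures of the saddle point and of the minima on both sides as B3LYP-D3(BJ)/def2-SVP gave them, the barrier in electronic energy above the reactant at its lowest located minimum in the gas phase is 38.9 kcal/mol at B3LYP-D3(BJ)/def2-SVP, 46.3 kcal/mol at PBE0-D3(BJ)/def2-SVP, 40.5 kcal/mol at ωB97X-D/6-311+G(d,p), 43.1 kcal/mol at ωB97X-D/def2-TZVP and 42.3 kcal/mol at ωB97M-V/def2-TZVP.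

B: Take the shifts one at a time.

A: To start, going from B3LYP-D3(BJ)/def2-SVP to PBE0-D3(BJ)/def2-SVP//B3LYP-D3(BJ)/def2-SVP, in electronic energy in the gas phase, raises the barrier, counted from the reactant at its lowest located minimum, by 7.4 kcal/mol. Next, going from B3LYP-D3(BJ)/def2-SVP to ωB97X-D/6-311+G(d,p)//B3LYP-D3(BJ)/def2-SVP, in electronic energy in the gas phase, raises the barrier, counted from the reactant at its lowest located minimum, by 1.5 kcal/mol. Then, going from B3LYP-D3(BJ)/def2-SVP to ωB97X-D/def2-TZVP//B3LYP-D3(BJ)/def2-SVP, in electronic energy in the gas phase, raises the barrier, counted from the reactant at its lowest located minimum, by 4.1 kcal/mol.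

B: Where does the step lead?

A: The path has a -48.3 kcal/mol reaction energy in electronic energy between the minima at the two ends of the path at B3LYP-D3(BJ)/def2-SVP in the gas phase. It also has a -43.3 kcal/mol reaction energy in electronic energy between the minima at the two ends of the path at ωB97M-V/def2-TZVP//B3LYP-D3(BJ)/def2-SVP in the gas phase. The step shows a -39.3 kcal/mol reaction energy in electronic energy between the separate, relaxed molecules of the two sides at ωB97M-V/def2-TZVP//B3LYP-D3(BJ)/def2-SVP in the gas phase. The blind forecast of -52.0 kcal/mol for the reaction energy in electronic energy between the separate, relaxed molecules of the two sides at ωB97M-V/def2-TZVP//B3LYP-D3(BJ)/def2-SVP in the gas phase was 12.7 kcal/mol too low.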